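Two starting materials, and two ways to join them: the nitrone `C/[N+:6]([O-:1])=[CH:5]/C1CC1` and the bromoalkyne `C[C:7]#[C:9]Br`. The nitrone reacts through its two ends, O1 and C5, with N6 in between. N6 carries a methyl group and C5 carries a cyclopropyl group. The alkyne has two different carbons: C7 carries a methyl group and C9 carries the bromine. Each end of the nitrone has to bond to one alkyne carbon, and that can be done in two ways.

One way puts the bromo-bearing carbon on oxygen. On this bromo-bearing carbon at oxygen path, C5-C7 forms and O1-C9 forms, and the product is `CC1=C(Br)ON(C)[C@@H]1C1CC1`. Atom by atom, the change is `C/[N+:6]([O-:1])=[CH:5]/C1CC1.C[C:7]#[C:9]Br>>C[N:6]1[O:1][C:9](Br)=[C:7](C)[C@H:5]1C1CC1`. The other way puts the bromo-bearing carbon on carbon. On the bromo-bearing carbon at carbon path, C5-C9 forms and O1-C7 forms, and the product is `CC1=C(Br)[C@@H](C2CC2)N(C)O1`. Atom by atom, that change is `C/[N+:6]([O-:1])=[CH:5]/C1CC1.C[C:7]#[C:9]Br>>C[N:6]1[O:1][C:7](C)=[C:9](Br)[C@H:5]1C1CC1`. In both products C5-N6 drops to a single bond, C7-C9 drops to a double bond, and the new ring has five atoms. The two products differ in one thing: which carbon of the new double bond, the one on oxygen or the one on C5, carries the bromine.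

That leaves two open questions for anyone planning this reaction. How high is the barrier on each path? And what differs between the two transition states?

Begin with the new bonds. The charges are IAO charges and the bond orders are of Wiberg's kind, in the IAO basis, at B3LYP-D3(BJ)/def2-SVP. On the bromo-bearing carbon at oxygen path, the reacting atoms form a ring of five atoms at the transition state. C5-C7 has covered 29% of the way to its product bond order at the transition state of the bromo-bearing carbon at oxygen path, and O1-C9 has covered 29% of the way to its product bond order. Is one new bond out in front on this path? C5-C7 and O1-C9 are about equally far along at the transition state of the bromo-bearing carbon at oxygen path.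

The bromo-bearing carbon at carbon path also passes through a ring of five reacting atoms. C5-C9 has covered 31% of the way to its product bond order at the transition state of the bromo-bearing carbon at carbon path, and O1-C7 has covered 26% of the way to its product bond order. And where on the road from starting materials to product do these two structures stand? The transition state is early in both paths.

Now the heights. What follows is electronic energy at ωB97M-V/def2-TZVP on geometries from B3LYP-D3(BJ)/def2-SVP in the gas phase wherever nothing else is named, with each barrier counted from the separated molecules. With both paths measured that way, going from the bromo-bearing carbon at carbon path to the bromo-bearing carbon at oxygen path raises the barrier in electronic energy above the separated molecules at ωB97M-V/def2-TZVP//B3LYP-D3(BJ)/def2-SVP in the gas phase by 2.8 kcal/mol, from 12.2 kcal/mol to 15.0 kcal/mol. As for the choice between the two products, the bromo-bearing carbon at carbon path is favoured over the bromo-bearing carbon at oxygen path, of the paths computed.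

What do the atoms look like at the two transition states? Start at C5, which keeps its cyclopropyl group on both paths. The charge on C5 at the transition state of the bromo-bearing carbon at carbon path, -0.01 e, and that at the transition state of the bromo-bearing carbon at oxygen path, -0.03 e, are about the same. Next comes the oxygen end of the nitrone, where the calculation has -0.43 e on O1 at the transition state of the bromo-bearing carbon at oxygen path and -0.45 e on O1 at the transition state of the bromo-bearing carbon at carbon path.

The alkyne carbons are where the bromine and the methyl group stand, and they are the atoms that swap partners between the paths. On one path they carry -0.11 e on C7 at the transition state of the bromo-bearing carbon at oxygen path and -0.15 e on C9. On the other, the same two carbons carry 0.02 e on C7 at the transition state of the bromo-bearing carbon at carbon path and -0.26 e on C9.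

What about the two products themselves? The reaction energy in electronic energy between the separate, relaxed molecules of the two sides at ωB97M-V/def2-TZVP//B3LYP-D3(BJ)/def2-SVP in the gas phase on the bromo-bearing carbon at carbon path, -56.4 kcal/mol, is lower than that on the bromo-bearing carbon at oxygen path, -51.8 kcal/mol.

The final pair of numbers comes from the method used for the geometries: the barrier in electronic energy above the separated molecules at B3LYP-D3(BJ)/def2-SVP in the gas phase on the bromo-bearing carbon at carbon path, 7.4 kcal/mol, is lower than that on the bromo-bearing carbon at oxygen path, 10.8 kcal/mol.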